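On seeing `FC(F)(F)C(F)(F)[CH:2]=[CH2:4].Fc1cc(F)cc([C:3](=[O:1])[O:6][OH:7])c1>>FC(F)(F)C(F)(F)[C@@H:2]1[CH2:4][O:7]1.Fc1cc(F)cc([C:3]([OH:1])=[O:6])c1`, the forecaster reasoned that the terminal oxygen O7 would be the electrophile. The step drawn here, read from left to right, is an epoxidation of an alkene by a peracid (the Prilezhaev reaction). Partner A is `[CH2:4]=[CH:2]C(F)(F)C(F)(F)F`, which bears C2 and C4, and partner B is `[O:1]=[C:3]([O:6][OH:7])c1cc(F)cc(F)c1`, which bears O1, C3, H7, O6 and O7.

In the drawing, C2 carries the perfluoroethyl group and C4 is the methylene end of the double bond. The ring of partner B carries two fluorines, C3 is joined to that ring and to O1 and O6, O6 is joined to O7, and O7 carries H7. Three bonds form, C4-O7, C2-O7 and H7-O1, and two break, O7-H7 and O7-O6. In the drawn acid, O6-C3 rises to a double bond and C3-O1 drops to a single bond, and in the epoxide C4-C2 drops to a single bond.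

The forecaster reasoned that the rate would depend on the nucleophilicity of the double bond and on the readiness of partner B to give up O7. It argued that the perfluoroethyl group would pull density out of the double bond and leave it a poor nucleophile. The forecaster thought that the two ring fluorines would make partner B a somewhat better electrophile, but that the deactivated double bond would count for more. It expected a barrier above that of an unsubstituted or alkyl-substituted alkene. The forecaster reasoned that an electron-poor double bond should shift the transition state toward products. It inferred that the inductive pull would leave C4 the more electron-rich carbon, so that O7 should sit closer to C4 than to C2, but that premise is probably mistaken, as a perfluoroalkyl group usually leaves the far carbon the electron-poor end of the double bond. The forecaster expected the proton transfer to trail the oxygen transfer, with H7 still essentially bonded to O7 and merely in contact with O1. It concluded that the transition state should be central.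

The path runs in one stage, through a saddle point with a single imaginary frequency of 481i cm-1. The optimised structure has C2-O7 measuring 1.97 Å at the transition state. The forecast of 2.15 Å for C2-O7 is 0.18 Å longer than the calculated value. C2-O7 at the transition state, 1.97 Å, is shorter than C4-O7, 2.04 Å. The forecast that O7 would sit closer to C4 than to C2 does not hold. Around H7, the calculation places H7-O1 measuring 1.52 Å at the transition state, and the forecast of 1.70 Å for H7-O1 is 0.18 Å longer than the calculated value. O7-H7 at the transition state, 1.04 Å, is shorter than H7-O1, 1.52 Å. Along the peroxide link, the distance goes from O7-O6 measuring 1.42 Å at the reactant end of the path to O7-O6 measuring 1.85 Å at the transition state.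

For the question of progress, by bond order is meant the Wiberg bond order in the IAO basis, by charge the IAO charge, at B3LYP-D3(BJ)/def2-SVP. The bond order of C4-O7 at the transition state, 0.35, and that of C2-O7, 0.36, are about the same. The bond order of O7-O6 at the transition state, 0.50, is smaller than that of O7-H7, 0.65. Around C3 the calculation has a bond order of 1.33 for O6-C3 at the transition state and a bond order of 1.53 for C3-O1, and the carbon-carbon link of partner A stands at a bond order of 1.48 for C4-C2. Bond by bond, C4-O7 stands at 38% of its change in bond order, C2-O7 stands at 39% of its change in bond order and O7-O6 stands at 49% of its change in bond order. For the two bonds at the proton, H7-O1 stands at 20% of its change in bond order, and O7-H7 stands at 19% of its change in bond order. On average the several forming and breaking bonds stand at 33% of their change in bond order. As to where the saddle point lies along the path, the blind forecast that the transition state would be central does not hold: the saddle point is early.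

The frontier orbitals of the two molecules are the next thing to look at. The calculation sets the HOMO of partner A at -8.4 eV at B3LYP-D3(BJ)/def2-SVP against the LUMO of partner B at -2.3 eV at B3LYP-D3(BJ)/def2-SVP. The gap from the HOMO of partner B to the LUMO of partner A at B3LYP-D3(BJ)/def2-SVP, 6.5 eV, is larger than the gap from the HOMO of partner A to the LUMO of partner B at B3LYP-D3(BJ)/def2-SVP, 6.1 eV.

For what follows, unless something else is named, an energy here is an electronic energy at ωB97M-V/def2-TZVP on geometries from B3LYP-D3(BJ)/def2-SVP in the gas phase, and a barrier is counted from the complex of the two partners. How the cost of reaching the saddle point divides between the partners is the next question. The electronic distortion energy of partner A at B3LYP-D3(BJ)/def2-SVP in the gas phase, 2.5 kcal/mol, is smaller than that of partner B, 30.2 kcal/mol. The 2.5 kcal/mol of electronic energy to distort partner A, the 30.2 kcal/mol of electronic energy to distort partner B and the electronic interaction energy of -16.6 kcal/mol between them add up to the barrier of 16.1 kcal/mol in electronic energy above the separated molecules at B3LYP-D3(BJ)/def2-SVP in the gas phase. Beside it the calculation has a barrier in electronic energy above the complex of the two partners at B3LYP-D3(BJ)/def2-SVP in the gas phase that comes to 22.2 kcal/mol. The depth of the complex is no sharp number here: in a double-zeta basis close partners borrow each other's basis functions, and that lowers both the complex and the transition state by a few kcal/mol against the separated molecules.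

Continuum treatments of the medium come next. Going from the gas phase to the SMD (solvation model based on density) continuum model of acetonitrile at B3LYP-D3(BJ)/def2-SVP, in electronic energy, lowers the barrier, counted from the separated molecules, by 1.5 kcal/mol. Going from the gas phase to the SMD (solvation model based on density) continuum model of toluene at B3LYP-D3(BJ)/def2-SVP, in electronic energy, moves the barrier, counted from the separated molecules, by 0.3 kcal/mol, which counts as about the same.

Over the whole step the calculation gives a -55.9 kcal/mol reaction energy in electronic energy between the minima at the two ends of the path at ωB97M-V/def2-TZVP//B3LYP-D3(BJ)/def2-SVP in the gas phase. The height of the climb itself comes last. Here the calculation arrives at a barrier in electronic energy above the complex of the two partners at ωB97M-V/def2-TZVP//B3LYP-D3(BJ)/def2-SVP in the gas phase that comes to 31.8 kcal/mol. The blind forecast of 20.0 kcal/mol for the barrier in electronic energy above the complex of the two partners at ωB97M-V/def2-TZVP//B3LYP-D3(BJ)/def2-SVP in the gas phase lies 11.8 kcal/mol under the calculated value.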